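Here is today's problem. Take the reaction `C[N:9]([CH:3]=O)[CH2:5][CH2:4]O>>C[N:9]=[CH2:5].O=[CH:3][CH2:4]O`, in which one molecule gives two. Barriers are counted from the reactant as the data set optimised it on its own; unless something else is named they are given in electronic energy, in the gas phase, at B3LYP-D3/TZVP. The saddle point and the energies, at B3LYP-D3/TZVP, come from the RGD1 data set, which assigned the saddle point to this reaction with a trained classifier and reports no path followed from it at a DFT level; ours, on the data set's geometries, are the bond orders and charges, at B3LYP-D3(BJ)/def2-SVP. How high is the barrier, and what kind of transition state does the step have?

Now read the structures with me. In the reactant `C[N:9]([CH:3]=O)[CH2:5][CH2:4]O`, N9 carries three carbon groups: a methyl group, the formyl carbon C3, and the methylene C5. C5 is bonded to C4, and C4 bears the hydroxyl group. What do you find on the product side? An imine, `C[N:9]=[CH2:5]`, and a hydroxy aldehyde, `O=[CH:3][CH2:4]O`.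

Which bonds have to change? In the aldehyde product the formyl carbon sits on the hydroxymethyl carbon, so C4-C3 forms. The two products share no atoms, so C5-C4 breaks and N9-C3 breaks. C5-N9, drawn single in the reactant and double in the imine, rises to a double bond. Count the reacting atoms: N9, C3, C4 and C5. They make a ring of four atoms at the saddle point.

That leaves you with three open questions. What are the distances in that ring? How far has each bond changed at the saddle point? And what does it cost?

On the distances, the calculation gives C4-C3 at 2.02 Å and C5-C4 at 2.32 Å and N9-C3 at 1.62 Å at the transition state.

Before you compare the bonds you need a definition: by bond order is meant the Wiberg bond order in the IAO basis, by charge the IAO charge, at B3LYP-D3(BJ)/def2-SVP on the data set's geometries. How far has each of the three come? The calculation finds that C4-C3 has made 49% of its change in bond order at the transition state, that C5-C4 has made 76% of its change in bond order, and that N9-C3 has made 45% of its change in bond order. Which one stands out? C5-C4 is further along than C4-C3 at the transition state, and at the transition state, C5-C4 is further along than N9-C3. And the bond between C5 and N9? The calculation gives it a bond order of 1.38 for C5-N9 at the transition state.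

Where does that place the saddle point between the two sides? By the calculation, the three forming and breaking bonds have made 57% of their change in bond order on average, and this is a central transition state.

Now the energies. What do the two products cost against the reactant? The calculation gives a reaction energy of 35.8 kcal/mol in electronic energy at B3LYP-D3/TZVP in the gas phase (between the molecules of the two sides, each as the data set optimised it on its own). How high is the climb forward? It gives a barrier in electronic energy at B3LYP-D3/TZVP in the gas phase (above the reactant as the data set optimised it on its own) that comes to 97.8 kcal/mol. And the way back, from imine and aldehyde? There the calculation gives a 62.0 kcal/mol reverse barrier in electronic energy at B3LYP-D3/TZVP in the gas phase (above the separate products, each as the data set optimised it on its own).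

Answer: a barrier of 97.8 kcal/mol in electronic energy at B3LYP-D3/TZVP in the gas phase (above the reactant as the data set optimised it on its own); a central transition state.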